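`N#[C:9][CH2:8][CH:3](O)[OH:1]`

The bonds that have to be made and broken among O1, C3, C8 and C9 can be read from the reaction as drawn, `N#[C:9][CH2:8][CH:3](O)[OH:1]>>O[CH:3]=[CH2:8].N#[C:9][OH:1]`. The steps classed with this one are steps that start from one molecule, taken from two public data sets and computed anew; they share one pattern of bonds with it: a carbon-oxygen bond forms, a carbon-carbon bond breaks, a carbon-oxygen bond breaks and a carbon-carbon single bond becomes a double bond. For the class it counts which bonds change and which of them share an atom, nothing else in the molecule; no member has more than 10 non-hydrogen atoms. The reactant, `N#[C:9][CH2:8][CH:3](O)[OH:1]`, is a chain of three carbons with a cyano group at one end and two hydroxyl groups on the carbon at the other end. C9 is the cyano carbon, triple-bonded to a nitrogen atom and singly bonded to C8. C8 is a methylene group between C9 and C3. C3 bears a hydrogen, the hydroxyl oxygen O1 and a second hydroxyl group, and O1 carries one hydrogen. In this step O1 passes from C3 to C9: O1-C9 forms and C3-O1 breaks. C8-C9 also breaks, which cuts the chain. At the saddle point O1, C3, C8 and C9 form a ring of four atoms. One molecule gives two. One product, `[CH2:8]=[CH:3]O`, is vinyl alcohol: C3-C8 rises to a double bond, C3 now bears one hydroxyl group and one hydrogen, and C8 is a methylene end. The other, `N#[C:9][OH:1]`, is cyanic acid, in which C9 now bears O1 as its hydroxyl group. The geometries come from B3LYP-D3(BJ)/def2-SVP; the barriers, electronic energies in the gas phase, count from the minimum at the reactant end of the path. This step's barrier reads 74.0 kcal/mol at B3LYP/def2-SVP and 73.7 kcal/mol at B3LYP-D3(BJ)/def2-SVP, a move by -0.3 kcal/mol. The 343 steps of its class computed alike show -0.1 kcal/mol in the median for that change, eight of ten between -0.8 kcal/mol and +0.4 kcal/mol: this step lies inside that span. The class's median move is small, -0.1 kcal/mol, so it is the allowance that counts; for a next step of this class computed alike, add the class's median to its barrier at B3LYP/def2-SVP and allow 0.7 kcal/mol either way for the barrier at B3LYP-D3(BJ)/def2-SVP: of the steps counted, eight of ten or more bear that out. Taken as it is, this step's barrier at B3LYP/def2-SVP misses the one at B3LYP-D3(BJ)/def2-SVP by 0.3 kcal/mol; once the median is added the distance is 0.2 kcal/mol (the sum: 73.9 kcal/mol): within the allowance. This step belongs to the 343 steps counted.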